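`Clc1ccc([C:2]#[N+:3][S-:8])cc1.CCO[C:4]#[CH:9]>>CCO[c:4]1[c:2](-c2ccc(Cl)cc2)[n:3][s:8][cH:9]1`

`c1ccc([C:2]#[N+:3][S-:8])cc1.CCO[C:4]#[CH:9]>>CCO[c:4]1[c:2](-c2ccccc2)[n:3][s:8][cH:9]1`

One class holds both reactions shown: taken from left to right as drawn, either one is a 1,3-dipolar cycloaddition of a nitrile sulfide to an alkyne.

The one change between the structures: the 4-chlorophenyl member has a chlorine on its aryl ring where the phenyl member has a hydrogen. The atom labels are shared by both members.

Left-hand side, each member: two molecules. One is the nitrile sulfide, with its aryl group on C2, C2 triple-bonded to N3, and N3 bonded to S8; it carries a formal plus charge on N3 and a formal minus charge on S8. The other is the alkyne, with C4 triple-bonded to C9, an ethoxy group on C4 and a hydrogen on C9.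

Right-hand side, each member: one molecule, built on a five-membered ring that runs C2, N3, S8, C9, C4 and back to C2. New on this side: C2-C4 and S8-C9, the two bonds that close the ring. Gone from this side: the triple bond between C2 and N3, the triple bond between C4 and C9, and both formal charges. Each of those two atom pairs keeps a ring bond.

Where the changed group sits: on both sides the aryl group is attached directly to C2, an atom whose bonds change. The chlorine or hydrogen that tells the members apart is further off, on the ring carbon opposite the attachment to C2.

Right-hand side less left-hand side, taken between the separate, relaxed molecules of the two sides: that is either member's reaction energy; only the level changes; the reaction energies stay electronic and in the gas phase; lower means further towards the negative; at 1.0 kcal/mol or less apart, two reaction energies are too close to call; structures are not part of the comparison: reactants and products are those optimised at B3LYP-D3(BJ)/def2-SVP for both levels.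

At B3LYP-D3(BJ)/def2-SVP the 4-chlorophenyl member shows a reaction energy of -85.4 kcal/mol, the phenyl member one of -84.3 kcal/mol; the two differ by 1.1 kcal/mol, with the 4-chlorophenyl member the lower.

At ωB97M-V/def2-TZVP, -91.8 kcal/mol is computed as the reaction energy of the 4-chlorophenyl member, -90.5 kcal/mol as that of the phenyl member; the 4-chlorophenyl member's reaction energy is the lower of the two, by 1.3 kcal/mol.

The difference, the phenyl member's reaction energy less the 4-chlorophenyl member's, is itself a reaction energy: that of a formal exchange, the phenyl member's reaction run forwards and the 4-chlorophenyl member's run backwards.

The 4-chlorophenyl member's reaction energy shifts by -6.4 kcal/mol between B3LYP-D3(BJ)/def2-SVP and ωB97M-V/def2-TZVP; the phenyl member's shifts by -6.2 kcal/mol: the difference goes from +1.1 kcal/mol to +1.3 kcal/mol, a change of 0.2 kcal/mol.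

From 325 reactions of this class 434 pairs were formed and counted: signs aside, the median is 6.5 kcal/mol for a reaction energy's shift and 0.5 kcal/mol for a difference's change, and 1.1 kcal/mol bounds the change in eight pairs out of ten; 229 pairs can be ranked at B3LYP-D3(BJ)/def2-SVP, and at ωB97M-V/def2-TZVP the ranking is unchanged in 199, reversed in 6 and lost, as too close, in 24; this pair is one of the pairs counted for the class.

For a pair of the class that was not counted, the difference at B3LYP-D3(BJ)/def2-SVP is kept as the estimate at ωB97M-V/def2-TZVP, with 1.1 kcal/mol either way covering eight cases out of ten; of the 229 ranked pairs the ranking survives in 199; one reaction energy alone shifts by 6.5 kcal/mol in the median, at least double the 0.5 kcal/mol of a difference; whether either level is right in itself, these counts do not say.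

Carried over unchanged, this pair's difference would be off by 0.2 kcal/mol, within the 1.1 kcal/mol allowed; at B3LYP-D3(BJ)/def2-SVP as at ωB97M-V/def2-TZVP, the lower reaction energy belongs to the 4-chlorophenyl member.

How often such an estimate holds was counted on some computed cases of the class; for further cases it may hold less often.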